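Two bonds have to be made and two broken in `CO[CH:5]=[CH2:1].C[NH:4][C:2](C)(C)[NH2:9]>>C[C:2](C)=[NH:9].CO[CH:5]([CH3:1])[NH:4]C`: H9-C1 and N4-C5 form, N9-H9 and C2-N4 break. Look at the drawing with me. Which carbon of the double bond takes the hydrogen? C1, the methylene end. Which carbon takes N4, with its methyl group? C5, the carbon that bears the methoxy group. And what remains of the other molecule? C2 holds on to N9 and its two methyl groups. C2-N9 rises to a double bond. C5-C1 drops to a single bond. All of this belongs to the same step, and at the saddle point the reacting atoms form a ring of six atoms.

That saddle point and the minima on both sides were optimised at B3LYP-D3(BJ)/def2-SVP, in the gas phase, and every other level you meet today is a single point on those structures. You have three things to ask. How high is the barrier at the level of the optimisation? What do the other levels give for this saddle point? How far does each of them lie from the level of the optimisation?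

Let us fix the convention: the level is B3LYP-D3(BJ)/def2-SVP in the gas phase and the energies are given in electronic energy, unless something else is named; a barrier is counted from the separated molecules.

Now the barrier. The optimisation itself leaves you with a barrier of 40.5 kcal/mol in electronic energy above the separated molecules at B3LYP-D3(BJ)/def2-SVP in the gas phase. The first single point, with the same basis set, yields a barrier of 49.1 kcal/mol in electronic energy above the separated molecules at B3LYP/def2-SVP//B3LYP-D3(BJ)/def2-SVP in the gas phase. The second, with another name and another basis set, yields a barrier of 45.4 kcal/mol in electronic energy above the separated molecules at M06-2X/def2-TZVP//B3LYP-D3(BJ)/def2-SVP in the gas phase.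

What about the two sides of the reaction? Take the levels in the same order. You start with a reaction energy of -9.2 kcal/mol in electronic energy between the separate, relaxed molecules of the two sides at B3LYP-D3(BJ)/def2-SVP in the gas phase. Next comes a reaction energy of -10.9 kcal/mol in electronic energy between the separate, relaxed molecules of the two sides at B3LYP/def2-SVP//B3LYP-D3(BJ)/def2-SVP in the gas phase. The last entry is a reaction energy of -7.4 kcal/mol in electronic energy between the separate, relaxed molecules of the two sides at M06-2X/def2-TZVP//B3LYP-D3(BJ)/def2-SVP in the gas phase.

So how far apart are the barriers? For the first single point, set against B3LYP-D3(BJ)/def2-SVP, B3LYP/def2-SVP//B3LYP-D3(BJ)/def2-SVP raises the barrier, counted from the separated molecules, by 8.7 kcal/mol, both in electronic energy in the gas phase. And for the second, set against B3LYP-D3(BJ)/def2-SVP, M06-2X/def2-TZVP//B3LYP-D3(BJ)/def2-SVP raises the barrier, counted from the separated molecules, by 4.9 kcal/mol, both in electronic energy in the gas phase.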